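Start with what sits where in the two molecules, `CC(C)C[c:1]1[n:10][n:11][cH:4][n:3][n:5]1` and `CO[C:6]#[CH:7]`. The ring has six members, four of them nitrogen. C1 carries the isobutyl group and C4 carries a hydrogen, and two nitrogens separate these carbons along either way round the ring: N5 and N3 on one side, N10 and N11 on the other. On the alkyne, C6 carries the methoxy group and C7 a hydrogen. As drawn, the step reads `CC(C)C[c:1]1[n:10][n:11][cH:4][n:3][n:5]1.CO[C:6]#[CH:7]>>CO[C:6]1=[CH:7][C@H:4]2[N:11]=[N:10][C@:1]1(CC(C)C)[N:5]=[N:3]2`.

As drawn, from left to right, this step is a Diels-Alder reaction of an azine with an alkyne.

Two bonds form, C1-C6 and C4-C7, so the carbon with the methoxy group ends up bonded to the carbon with the isobutyl group. C6-C7 drops to a double bond. N5-N3 and N10-N11 each rise to a double bond, while C1-N5, N3-C4, C1-N10 and N11-C4 each drop to a single bond. Nothing leaves in this step. The product is thus a bridged ring system: C1 and C4 are linked three ways, through N5 and N3, through N10 and N11, and through C6 and C7.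

A barrier in a paper is a barrier at some level, and as a reader I want to see what the choice of level does for this one step. How high is the barrier for this pair? What does each other level do to it?

The saddle point and the minima on both sides were optimised at B3LYP-D3(BJ)/def2-SVP in the gas phase; every other level here is a single point on those geometries. The level is B3LYP-D3(BJ)/def2-SVP in the gas phase, the energies are given in electronic energy and a barrier is counted from the separated molecules, unless something else is named.

Begin with the two levels whose names start like the geometry's own. For the first of them, in electronic energy in the gas phase, the change from B3LYP-D3(BJ)/def2-SVP to B3LYP/6-31G(d)//B3LYP-D3(BJ)/def2-SVP raises the barrier, counted from the separated molecules, by 7.0 kcal/mol. For the second, in electronic energy in the gas phase, the change from B3LYP-D3(BJ)/def2-SVP to B3LYP-D3(BJ)/def2-TZVP//B3LYP-D3(BJ)/def2-SVP raises the barrier, counted from the separated molecules, by 3.8 kcal/mol. One level carries a functional name of its own, and there in electronic energy in the gas phase, the change from B3LYP-D3(BJ)/def2-SVP to PBE0-D3(BJ)/def2-TZVP//B3LYP-D3(BJ)/def2-SVP moves the barrier, counted from the separated molecules, by 0.5 kcal/mol: the two values count as about the same. The last two share one functional name and differ in basis set. With the first of this pair, in electronic energy in the gas phase, the change from B3LYP-D3(BJ)/def2-SVP to ωB97X-D/6-311+G(d,p)//B3LYP-D3(BJ)/def2-SVP raises the barrier, counted from the separated molecules, by 5.9 kcal/mol. With the second, in electronic energy in the gas phase, the change from B3LYP-D3(BJ)/def2-SVP to ωB97X-D/def2-TZVP//B3LYP-D3(BJ)/def2-SVP raises the barrier, counted from the separated molecules, by 7.6 kcal/mol.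

Now the barriers themselves, level by level. On the geometries optimised at B3LYP-D3(BJ)/def2-SVP, the saddle point's and those of the minima on both sides, the barrier in electronic energy above the separated molecules in the gas phase comes to 13.1 kcal/mol at B3LYP-D3(BJ)/def2-SVP, 20.1 kcal/mol at B3LYP/6-31G(d), 16.9 kcal/mol at B3LYP-D3(BJ)/def2-TZVP, 13.6 kcal/mol at PBE0-D3(BJ)/def2-TZVP, 19.0 kcal/mol at ωB97X-D/6-311+G(d,p) and 20.7 kcal/mol at ωB97X-D/def2-TZVP.

One question remains: what does the whole step come to, from the two starting molecules to the bridged product? The calculation has a reaction energy of -47.5 kcal/mol between the separate, relaxed molecules of the two sides, in electronic energy at B3LYP-D3(BJ)/def2-SVP in the gas phase. The two levels whose names start like that one carry a reaction energy of -41.1 kcal/mol between the separate, relaxed molecules of the two sides, in electronic energy at B3LYP/6-31G(d)//B3LYP-D3(BJ)/def2-SVP in the gas phase and a reaction energy of -41.1 kcal/mol between the separate, relaxed molecules of the two sides, in electronic energy at B3LYP-D3(BJ)/def2-TZVP//B3LYP-D3(BJ)/def2-SVP in the gas phase. Next comes a reaction energy of -51.5 kcal/mol between the separate, relaxed molecules of the two sides, in electronic energy at PBE0-D3(BJ)/def2-TZVP//B3LYP-D3(BJ)/def2-SVP in the gas phase. The last pair gives a reaction energy of -46.3 kcal/mol between the separate, relaxed molecules of the two sides, in electronic energy at ωB97X-D/6-311+G(d,p)//B3LYP-D3(BJ)/def2-SVP in the gas phase and a reaction energy of -44.3 kcal/mol between the separate, relaxed molecules of the two sides, in electronic energy at ωB97X-D/def2-TZVP//B3LYP-D3(BJ)/def2-SVP in the gas phase.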